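The forecaster thought at once of a cycloaddition in which a three-atom unit would close onto a double bond through one transition state. The structures as drawn set the frame. In `Cl[C:5]#[N+:8][O-:7].O=[N+]([O-])/[CH:3]=[CH:9]/C1CC1>>O=[N+]([O-])[C@@H:3]1[O:7][N:8]=[C:5](Cl)[C@H:9]1C1CC1` a carbon, a nitrogen and an oxygen stand in a row in one molecule, with chlorine on the carbon. The other molecule has a carbon-carbon double bond with a nitro group at one end and a cyclopropyl ring at the other. C5-C9 forms and O7-C3 forms, so a ring of five atoms closes, and C9-C3 drops to a single bond while C5-N8 drops from a triple to a double bond. For the names, partner A is `[O-:7][N+:8]#[C:5]Cl`, which bears C5, O7 and N8, and partner B is `O=[N+]([O-])/[CH:3]=[CH:9]/C1CC1`, which bears C3 and C9.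

Which end of the alkene would be sought out? The forecaster reasoned that the nitro group on C3 should leave the alkene short of electrons. It expected the vacant orbital to weigh heaviest on C9, the carbon with the cyclopropyl ring. The forecaster thought that the cyclopropyl ring would push density toward C3 and should sharpen this bias. The forecaster mistook C5 for the nucleophilic end of the three-atom unit and O7 for the electrophilic one; in a nitrile oxide such as this, it is the other way round.

What would follow for the two distances? From that mistaken premise, the forecaster argued that the reach of C5 for C9 should be the leading interaction. It expected a tighter carbon-carbon contact at the saddle point, and it expected the oxygen to stay well away from the nitro-bearing carbon.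

How high should the climb be, and where on the path should its top lie? The forecaster assumed a narrow frontier-orbital gap between the two molecules. It reasoned that the three-atom unit would need only slight bending before bonding starts, so the barrier should be moderate. The forecaster judged that one bond would be advanced while the other would scarcely have started, so that the transition state should be central.

Now the geometry of the saddle point, where the reacting atoms form a ring of five atoms. The optimised structure has C5-C9 at 2.20 Å at the transition state. On this carbon-carbon contact, the forecast of 2.15 Å for C5-C9 is 0.05 Å shorter than the calculated value and counts as a hit.

The other new contact joins oxygen to the nitro-bearing carbon. In the same structure stands O7-C3 at 2.35 Å. The forecast of 2.55 Å for O7-C3 is 0.20 Å longer than the calculated value.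

The height of the climb needs a convention: the level is ωB97M-V/def2-TZVP//B3LYP-D3(BJ)/def2-SVP in the gas phase and the energies are given in electronic energy, unless something else is named; a barrier is counted from the complex of the two partners. From the two molecules taken apart, the calculation finds a barrier in electronic energy above the separated molecules at B3LYP-D3(BJ)/def2-SVP in the gas phase that comes to 5.0 kcal/mol. This number can be taken to pieces: the 14.3 kcal/mol of electronic energy to distort partner A, the 5.7 kcal/mol of electronic energy to distort partner B and the electronic interaction energy of -15.0 kcal/mol between them add up to the barrier of 5.0 kcal/mol in electronic energy above the separated molecules at B3LYP-D3(BJ)/def2-SVP in the gas phase. As for the orbitals, the gap from the HOMO of partner B to the LUMO of partner A at B3LYP-D3(BJ)/def2-SVP, 7.2 eV, is larger than the gap from the HOMO of partner A to the LUMO of partner B at B3LYP-D3(BJ)/def2-SVP, 4.9 eV. Counted from the complex, the climb comes out as a barrier in electronic energy above the complex of the two partners at ωB97M-V/def2-TZVP//B3LYP-D3(BJ)/def2-SVP in the gas phase that comes to 13.9 kcal/mol. For this height, the blind forecast of 11.0 kcal/mol for the barrier in electronic energy above the complex of the two partners at ωB97M-V/def2-TZVP//B3LYP-D3(BJ)/def2-SVP in the gas phase lies 2.9 kcal/mol under the calculated value.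

How far have the bonds come at the top? A word on the measures: the bond orders are of Wiberg's kind, in the IAO basis and the charges are IAO charges, at B3LYP-D3(BJ)/def2-SVP. For the carbon-carbon bond, C5-C9 stands at 29% of its change in bond order at the transition state. For the carbon-oxygen bond, O7-C3 stands at 19% of its change in bond order. On average the two forming bonds stand at 24% of their change in bond order. Within the three-atom unit and the alkene, the computed structure shows a bond order of 2.04 for C5-N8, a bond order of 1.44 for O7-N8 and a bond order of 1.56 for C9-C3. Regarding the place of the saddle point on the path, the blind forecast that the transition state would be central does not hold: this is an early transition state.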